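`[H]/N=[C:8]([C:4](C)=N)/[CH:5]=[CH:9]/C`

C4-C9 forms and C8-C4 breaks in the reaction `[H]/N=[C:8]([C:4](C)=N)/[CH:5]=[CH:9]/C>>[H]/N=[C:4](/C)[CH:9](C)[CH:5]=[C:8]=N`. By its class are meant the steps of two public data sets, computed anew, that share its pattern of bonds formed, broken and changed in order between the same elements.

What is the reactant? It is a chain with two neighbouring imine carbons, C8 and C4, joined by the single bond C8-C4. Each of them carries a double bond to a nitrogen that bears one hydrogen. C4 also bears a methyl group. C8 also bears C5, and C5 is joined by a double bond to C9. C5 bears one hydrogen, and C9 bears one hydrogen and a methyl group.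

What has to happen at these atoms? C4 parts from C8 and attaches to C9, the other end of the three-carbon chain C8, C5, C9, and it takes its methyl group and its imine nitrogen with it. C8-C4 breaks and C4-C9 forms in the same step. No hydrogen changes its atom, and the methyl group on C9 stays there.

What becomes of the bonds within the three-carbon chain? C8-C5 rises to a double bond. C5-C9 drops to a single bond. At the transition state C4, C8, C5 and C9 form a ring of four atoms.

What is new in the product? C8 now stands between two double bonds, one to C5 and one to its nitrogen, as the central carbon of a ketenimine end. C9 is now a saturated carbon bearing C4, C5, a hydrogen and a methyl group. C4 keeps its methyl group and its imine nitrogen, and its carbon neighbour is now C9.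

Gas phase, electronic energies, barriers from the minimum at the reactant end of the path; the geometries come from B3LYP-D3(BJ)/def2-SVP.

Between M06-2X/def2-TZVP and ωB97M-V/def2-TZVP this step's barrier moves by +0.4 kcal/mol: from 85.8 kcal/mol to 86.2 kcal/mol. Of its class 808 steps are computed alike: for them that move has a median of +0.4 kcal/mol, and eight of ten lie between -1.1 kcal/mol and +2.2 kcal/mol: this step lies inside that span. The class's median move, +0.4 kcal/mol, is small: what counts on a next step of this class computed alike is the allowance: the barrier at M06-2X/def2-TZVP with the median added came within 1.8 kcal/mol of the barrier at ωB97M-V/def2-TZVP in eight of ten or more of these steps. For this step the sum is 86.2 kcal/mol and the barrier at ωB97M-V/def2-TZVP 86.2 kcal/mol: 0.0 kcal/mol apart, within the allowance; without the median added the miss is 0.4 kcal/mol; this step is itself among the 808 steps counted.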